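`[F:1][C:5][F:4].CC(=O)C(C)(C)[C:9]#[CH:8]`

The first thing the forecaster thought about on seeing the structures was the carbon C5 with its two fluorines. The step as drawn is `[F:1][C:5][F:4].CC(=O)C(C)(C)[C:9]#[CH:8]>>CC(=O)C(C)(C)[C:9]1=[CH:8][C@@:5]1([F:1])[F:4]`. The step drawn here, read from left to right, is an addition of a singlet carbene to an alkyne (a cyclopropene forms). Partner A is `[F:1][C:5][F:4]`, which bears F1, F4 and C5, and partner B is `[CH:8]#[C:9]C(C)(C)C(C)=O`, which bears C8 and C9.

Read like any scheme on a group-meeting slide, the drawing is simple. C5 carries two fluorines and nothing else. It has to end up bonded to both carbons of the triple bond, so a three-membered ring closes. Two new bonds form, C5-C8 and C5-C9. C8 carries a hydrogen. C9 carries a quaternary carbon with two methyl groups and an acetyl group on it.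

The forecaster reasoned that the fluorines would feed lone-pair density into the empty orbital of C5. That should calm the carbene down and push its barrier up. The quaternary carbon should shield C9. The ketone beyond it should pull some electron density away. The forecaster pictured the carbene leaning toward the open end at C8. The bond to C8 was thought to be the shorter and the better developed of the two. The forecaster argued that the overall step should release plenty of energy. Both new distances should then stay long next to the final ring bonds. A transition state of that kind should look like the separated reactants and come early on the path. With that picture in hand the forecaster guessed a figure for the barrier and a length for each of the two new bonds.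

Now to what the calculation says about the same atoms. On the calculated surface, the path has a single stage. The first question for anyone who draws this mechanism on a board is how far apart the atoms sit at the saddle point. The optimised structure has C5-C8 measuring 2.50 Å at the transition state. The forecast of 2.20 Å for C5-C8 is 0.30 Å shorter than the calculated value. At the carbon with the quaternary group attached, the same structure shows C5-C9 measuring 1.93 Å. The forecast of 2.60 Å for C5-C9 is 0.67 Å longer than the calculated value. C5-C8 at the transition state, 2.50 Å, is longer than C5-C9, 1.93 Å. For scale, the finished ring has C5-C8 measuring 1.45 Å at the product end of the path and C5-C9 measuring 1.45 Å.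

Lengths alone tell a chemist part of the story, so the next thing to ask is how much bonding is there. By bond order is meant the Wiberg bond order in the IAO basis, by charge the IAO charge, at B3LYP-D3(BJ)/def2-SVP. The two new contacts come to a C5-C8 bond order of 0.37 at the transition state and a C5-C9 bond order of 0.42. The triple bond stands at a C8-C9 bond order of 2.45. Each fluorine stays attached, with an F1-C5 bond order of 1.04 and a C5-F4 bond order of 1.06. C5-C8 has covered 34% of the way to its product bond order, and C5-C9 has covered 41% of the way to its product bond order. The forecaster's guess that the bond to C8 would be the shorter and the better developed of the two does not hold. The two forming bonds have made 38% of their change in bond order on average. The blind forecast that the transition state would be early holds: this is an early transition state.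

Next comes the charge that crosses between the partners. Partner B has given up 0.11 e of charge at the transition state, and partner A has taken up 0.11 e of charge at the transition state. On the frontier orbitals, the gap from the HOMO of partner B to the LUMO of partner A at B3LYP-D3(BJ)/def2-SVP, 4.4 eV, is smaller than the gap from the HOMO of partner A to the LUMO of partner B at B3LYP-D3(BJ)/def2-SVP, 7.6 eV.

That leaves the energy, the number a synthetic chemist turns to sooner or later. Unless something else is named, an energy here is an electronic energy at ωB97M-V/def2-TZVP on geometries from B3LYP-D3(BJ)/def2-SVP in the gas phase, and a barrier is counted from the separated molecules. From the two molecules to the cyclopropene the calculation arrives at a reaction energy of -50.9 kcal/mol in electronic energy between the separate, relaxed molecules of the two sides at ωB97M-V/def2-TZVP//B3LYP-D3(BJ)/def2-SVP in the gas phase. What the partners pay to reach the saddle point is a separate question. The electronic distortion energy of partner B at B3LYP-D3(BJ)/def2-SVP in the gas phase, 6.9 kcal/mol, is larger than that of partner A, 0.7 kcal/mol. Against that stands an electronic interaction energy of -3.9 kcal/mol between the two distorted partners at the transition state at B3LYP-D3(BJ)/def2-SVP in the gas phase. The 0.7 kcal/mol of electronic energy to distort partner A, the 6.9 kcal/mol of electronic energy to distort partner B and the electronic interaction energy of -3.9 kcal/mol between them add up to the barrier of 3.7 kcal/mol in electronic energy above the separated molecules at B3LYP-D3(BJ)/def2-SVP in the gas phase.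

A reader who plans to work in a solvent will ask about the medium as well. Going from the gas phase to the SMD (solvation model based on density) continuum model of toluene at B3LYP-D3(BJ)/def2-SVP, in electronic energy, lowers the barrier, counted from the separated molecules, by 1.5 kcal/mol. Going from the gas phase to the SMD (solvation model based on density) continuum model of acetonitrile at B3LYP-D3(BJ)/def2-SVP, in electronic energy, moves the barrier, counted from the separated molecules, by 0.9 kcal/mol, which counts as about the same.

The last question is how high the barrier comes out across the methods used on these geometries. On the geometries optimised at B3LYP-D3(BJ)/def2-SVP, the saddle point's and those of the minima on both sides, the barrier in electronic energy above the separated molecules in the gas phase comes to 3.7 kcal/mol at B3LYP-D3(BJ)/def2-SVP, 7.1 kcal/mol at B3LYP/6-31G(d), 9.3 kcal/mol at M06-2X/def2-TZVP, 10.8 kcal/mol at ωB97X-D/def2-TZVP and 11.3 kcal/mol at ωB97M-V/def2-TZVP. The blind forecast of 11.0 kcal/mol for the barrier in electronic energy above the separated molecules at ωB97M-V/def2-TZVP//B3LYP-D3(BJ)/def2-SVP in the gas phase lies 0.3 kcal/mol under the calculated value and counts as a hit.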